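In `O=[C:6]1N[CH:1]=[C:2](O)C[O:9]1>>O=[C:6]1N[CH:1]1[C:2]1(O)C[O:9]1`, the bonds C6-C1 and C2-O9 have to be made and C6-O9 has to be broken: what barrier does this step have in each of two calculations on one set of geometries, how does it stand among the steps of its class, and what is to be allowed for on a next step of that class? The bonds that change in this step: a carbon-carbon bond forms, a carbon-oxygen bond forms, a carbon-oxygen bond breaks and a carbon-carbon double bond becomes a single bond; the members of its class, steps that start from one molecule, drawn from a public data set and recomputed here, share this pattern. The class takes in which changing bonds share an atom and leaves out all else in a structure; in size the members go up to 10 non-hydrogen atoms.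

The reactant `O=[C:6]1N[CH:1]=[C:2](O)C[O:9]1` is a six-membered cyclic carbamate. C6 carries the carbonyl oxygen and is bonded to the ring oxygen O9 and to the ring nitrogen, which bears a hydrogen. C1 carries one hydrogen, is bonded to that nitrogen and is joined by the double bond to C2. C2 carries a hydroxyl group and a methylene group, and that methylene group is bonded to O9. At the saddle point the reacting atoms C6, C1, C2 and O9 form a ring of four atoms. In the product `O=[C:6]1N[CH:1]1[C:2]1(O)C[O:9]1` the new bond C6-C1 closes a three-membered lactam ring of C6, the nitrogen and C1, and the new bond C2-O9 closes a three-membered ether ring of C2, the methylene carbon and O9. C1-C2 drops to a single bond that joins these two rings. C1 now bears the nitrogen, C6, C2 and its hydrogen, and C2 bears the hydroxyl group, O9, the methylene carbon and C1.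

Electronic energies in the gas phase, barriers from the minimum at the reactant end of the path; both levels on geometries from B3LYP-D3(BJ)/def2-SVP. At B3LYP/def2-SVP this step's barrier is 91.2 kcal/mol, at B3LYP-D3(BJ)/def2-SVP 90.9 kcal/mol: a move by -0.3 kcal/mol. In its class, 125 steps computed alike, the same change comes to -0.6 kcal/mol in the median and to between -1.5 kcal/mol and +0.1 kcal/mol in eight of ten: this step lies inside that span. Here the allowance outweighs the class's median move, -0.6 kcal/mol; the barrier at B3LYP-D3(BJ)/def2-SVP of a next step computed alike is estimated by its barrier at B3LYP/def2-SVP with the class's median added, give or take 0.9 kcal/mol: eight of ten or more of the counted steps lay inside. Left as it stands, this step's 91.2 kcal/mol at B3LYP/def2-SVP lies 0.3 kcal/mol from its barrier at B3LYP-D3(BJ)/def2-SVP; the class's median added gives a sum of 90.6 kcal/mol, 0.3 kcal/mol away: within the allowance. This step is one of the 125 steps counted.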